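Begin at the reactant end of the path, before any bond has started to change. What is on the board? Here is the reaction as drawn, with its labels: `COC(=O)[C:8]1=[C:4](c2cccnc2)[C@@H:6]2O[C@H:9]1[CH:2]=[CH:3]2>>COC(=O)[c:8]1[c:4](-c2cccnc2)[cH:6]o[cH:9]1.[CH:3]#[CH:2]`. As drawn, from left to right, this step is a retro-Diels-Alder loss of an alkyne from a 7-oxanorbornadiene to a furan.

Take the reactant atom by atom. C6 and C9 are the two bridgehead carbons: each carries one hydrogen, and the oxygen atom links them. Between these bridgeheads run two further bridges of two carbons each. One is C4 and C8, joined by a double bond. The other is C2 and C3, also joined by a double bond. C3 is bonded to C6, and C2 is bonded to C9. Walk round the carbons and you get a six-membered ring, C6, C4, C8, C9, C2, C3, and the oxygen bridges it from C6 to C9.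

What has to happen to get from left to right? Two bonds break, C6-C3 and C9-C2. Look for a bond that forms between atoms unbonded in the reactant, and you find none. The rest is a change of bond order among atoms already joined. C6-C4 rises to a double bond. C8-C9 rises to a double bond. C4-C8 drops to a single bond. C6, C4, C8 and C9 then stand with the oxygen in the five-membered ring of the furan, `COC(=O)c1cocc1-c1cccnc1`. C2-C3, a double bond in the reactant, is the triple bond of the other product, `C#C`.

And what does this step carry at those atoms? C8 bears a methyl ester group, bonded through its carbonyl carbon. C4 bears a pyridine ring, bonded through a ring carbon that stands one atom away from the ring nitrogen. Each of these two carbons is next to a bridgehead: C4 to C6, and C8 to C9. So the breaking bond C6-C3 starts at the carbon beside the pyridine-bearing C4, and the breaking bond C9-C2 starts at the carbon beside the ester-bearing C8. Both groups stay on the furan, on neighbouring ring carbons. C2 and C3 carry one hydrogen each and no other group, and they leave as ethyne.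

At B3LYP-D3(BJ)/def2-SVP in the gas phase: electronic energies, counted from the minimum at the reactant end of the path; a bond's progress is the share made of its change in Wiberg bond order between the path's two ends. 37.7 kcal/mol up to the saddle point, +9.5 kcal/mol from end to end of the path. The saddle point in numbers: C6-C3 2.22 Å (bond order 0.36) and C9-C2 2.09 Å (bond order 0.42). On the mean the two breaking bonds have come 60% of their way at the saddle point; the 90 steps of its class computed alike show a median of 60%, eight of ten between 59% and 62%: this step lies at that median. Of these steps the half with a reaction energy of +11.2 kcal/mol or under has its saddle points at a median of 60%, the other half at 61%: within a point of each other: in this class the two halves do not part; this step is of the less uphill half. Over 87 classes computed alike the classes' saddle points lie at a median of 27% in the most downhill third of the classes, by their median reaction energies (-107.9 kcal/mol to -31.5 kcal/mol), of 39% in the middle third and of 51% in the third at the uphill end (-9.5 kcal/mol to +39.7 kcal/mol); this step's class, at +11.2 kcal/mol, stands in the last third; for related steps textbooks know this direction, the more downhill the earlier the saddle point, as the Hammond postulate. In this step's class the bonds have come within 2 points of the class's median in eight of ten or more of the steps: so much to allow for on a next step of the class.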